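`C1CC[C:4](=[CH2:9])[C:2](=[CH2:6])C1.N#C[CH:7]=[CH2:3]`

Ring of six reacting atoms at the saddle point, C6, C2, C4, C9, C7 and C3, in this step: `C1CC[C:4](=[CH2:9])[C:2](=[CH2:6])C1.N#C[CH:7]=[CH2:3]>>N#C[C@@H:7]1[CH2:9][C:4]2=[C:2](CCCC2)[CH2:6][CH2:3]1`. The step drawn here, read from left to right, is a Diels-Alder reaction. The transition state is exo, with cyano as the reference group.

Reading the structures. The left partner `[CH2:6]=[C:2]1CCCC[C:4]1=[CH2:9]` is a six-membered ring of carbons in which two neighbouring ring carbons each carry a methylene end: C6 sits on C2 and C9 sits on C4. The other partner `[CH2:3]=[CH:7]C#N` has the double bond C3-C7, with the cyano group on C7 and C3 as the methylene end. In the product `N#C[C@H:7]1[CH2:3][CH2:6][C:2]2=[C:4](CCCC2)[CH2:9]1`, two bonds form, C6-C3 and C9-C7. C2-C4 rises to a double bond, and C6-C2, C4-C9 and C3-C7 each drops to a single bond.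

The saddle point and the minima on both sides were optimised at B3LYP-D3(BJ)/def2-SVP. The levels B3LYP/def2-SVP and M06-2X/def2-TZVP are single points on those structures. Note for later: every number here carries its level.

Convention for these notes: the level is B3LYP-D3(BJ)/def2-SVP in the gas phase, the energies are given in electronic energy and a barrier is counted from the separated molecules, unless something else is named.

Open questions for this one saddle point. What does the dispersion term do to the barrier at the geometry's own level? What does a single point at M06-2X/def2-TZVP do to it? How high is the barrier at each of the three levels, and what reaction energy goes with each?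

Start with the dispersion term: at B3LYP-D3(BJ)/def2-SVP, in electronic energy, the D3(BJ) dispersion term lowers the barrier, counted from the separated molecules, by 8.3 kcal/mol. For the third level, from B3LYP-D3(BJ)/def2-SVP to M06-2X/def2-TZVP//B3LYP-D3(BJ)/def2-SVP the barrier, counted from the separated molecules, rises by 6.2 kcal/mol; both barriers are in electronic energy in the gas phase.

As for the height of the saddle point, one set of structures, the saddle point and the minima on both sides as optimised at B3LYP-D3(BJ)/def2-SVP, gives a barrier in electronic energy above the separated molecules in the gas phase of 10.8 kcal/mol at B3LYP-D3(BJ)/def2-SVP, 19.1 kcal/mol at B3LYP/def2-SVP and 17.0 kcal/mol at M06-2X/def2-TZVP.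

Now the balance between the two sides of the step. The geometry's own level gives a reaction energy of -50.5 kcal/mol in electronic energy between the separate, relaxed molecules of the two sides at B3LYP-D3(BJ)/def2-SVP in the gas phase. Next to it stands a reaction energy of -43.3 kcal/mol in electronic energy between the separate, relaxed molecules of the two sides at B3LYP/def2-SVP//B3LYP-D3(BJ)/def2-SVP in the gas phase. The remaining entry in these notes is a reaction energy of -49.4 kcal/mol in electronic energy between the separate, relaxed molecules of the two sides at M06-2X/def2-TZVP//B3LYP-D3(BJ)/def2-SVP in the gas phase.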